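`CC(=O)[C:7]#[N+:5][O-:2].CCN(C)[C:8]#[N:9]`

Exam question: which bonds change when the two molecules of this step combine, and how high is the step's barrier?

On the reacting carbon C7 of the nitrile oxide sits an acetyl group, joined through its carbonyl carbon; on the reacting carbon C8 of the nitrile sits a nitrogen that bears one ethyl and one methyl group. The reaction as drawn is `CC(=O)[C:7]#[N+:5][O-:2].CCN(C)[C:8]#[N:9]>>CCN(C)[c:8]1[o:2][n:5][c:7](C(C)=O)[n:9]1`. As drawn, from left to right, this step is a 1,3-dipolar cycloaddition of a nitrile oxide to a nitrile.

The nitrile oxide `CC(=O)[C:7]#[N+:5][O-:2]` offers a chain of three reacting atoms: C7 is triple-bonded to N5, N5 carries a formal positive charge and is singly bonded to O2, and O2 carries a formal negative charge. The nitrile `CCN(C)[C:8]#[N:9]` offers two reacting atoms, C8 and N9, joined by a triple bond. N9 has no other neighbour. The ethyl and methyl groups and the carbonyl group of the acetyl group stand outside the bonds that change.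

Two bonds form: C7-N9 joins the carbon end of the nitrile oxide to the nitrogen of the nitrile, and O2-C8 joins the oxygen end of the nitrile oxide to the carbon of the nitrile. No bond breaks. C7-N5 drops from a triple to a double bond, and N9-C8 drops from a triple to a double bond. N5 and O2 remain bonded to each other. At the saddle point the reacting atoms form a ring of five atoms.

The product `CCN(C)[c:8]1[n:9][c:7](C(C)=O)[n:5][o:2]1` has a new five-membered ring of C8, O2, N5, C7 and N9, and N5 and O2 carry no formal charge. C7 now bears the acetyl group and two ring nitrogens; C8 bears O2, N9 and the nitrogen with its ethyl and methyl groups.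

Counted from the separated molecules: electronic energies, gas phase, geometries from B3LYP-D3(BJ)/def2-SVP throughout. This step's barrier is 5.5 kcal/mol at B3LYP-D3(BJ)/def2-SVP and 9.0 kcal/mol at B3LYP-D3(BJ)/def2-TZVP: it moves by +3.5 kcal/mol. That move has a median of +2.8 kcal/mol in its class (32 steps computed alike) and runs from +1.9 kcal/mol to +3.6 kcal/mol in eight of ten: this step lies inside that span. What to allow for on a next step of this class computed alike: 0.9 kcal/mol around the barrier at B3LYP-D3(BJ)/def2-SVP with the class's median added, as in eight of ten or more of these steps. This step's own sum, 8.3 kcal/mol, misses its barrier at B3LYP-D3(BJ)/def2-TZVP by 0.7 kcal/mol: within the allowance; with nothing added the two barriers lie 3.5 kcal/mol apart; this step is itself among the 32 steps counted.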